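`[N-:6]=[N+:1]=[O:7].C/[CH:8]=[CH:5]\C1CCCC1`

On the alkene we see a methyl group on C8 and a cyclopentyl ring on C5, drawn cis across the double bond. The other partner is a chain of three atoms, with a negative formal charge on N6, a positive one on N1, and O7 at the other end. Here is the whole step on the board: `[N-:6]=[N+:1]=[O:7].C/[CH:8]=[CH:5]\C1CCCC1>>C[C@@H:8]1[N:6]=[N:1][O:7][C@@H:5]1C1CCCC1`. The drawing asks for two new bonds: O7-C5 forms on the cyclopentyl side, and N6-C8 forms on the methyl side. C5-C8 drops to a single bond, and O7-N1 drops to a single bond. The product is a five-membered ring of two carbons, two nitrogens and one oxygen. As drawn, from left to right, this step is a 1,3-dipolar cycloaddition of nitrous oxide to an alkene.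

Before any number, what should this step cost? The forecaster reasoned that the dipole is a reluctant partner. It thought the bending of that dipole costly. The two alkyl groups should raise the alkene's filled pi orbital and help a little. The cyclopentyl group beside the forming carbon-oxygen bond should add somewhat to the barrier. For the whole reaction the forecaster expected a release of energy. The forecaster reasoned that two new single bonds should outweigh the lost alkene pi bond and the bonding given up by the dipole. Part of that gain should go to the weak nitrogen-oxygen bond in the ring and to the eclipsed cis groups.

So how high is the climb? Here the level is ωB97M-V/def2-TZVP//B3LYP-D3(BJ)/def2-SVP in the gas phase, energies are told in electronic energy and a barrier is measured from the separated molecules, save where something else is named. The calculation gives a barrier of 27.6 kcal/mol above the separated molecules, in electronic energy at ωB97M-V/def2-TZVP//B3LYP-D3(BJ)/def2-SVP in the gas phase. The blind forecast of 30.0 kcal/mol for the barrier in electronic energy above the separated molecules at ωB97M-V/def2-TZVP//B3LYP-D3(BJ)/def2-SVP in the gas phase turned out 2.4 kcal/mol too high.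

Let us now move the zero. The other starting point is the complex that the two partners form. From there we reach a barrier of 30.3 kcal/mol above the complex of the two partners, in electronic energy at ωB97M-V/def2-TZVP//B3LYP-D3(BJ)/def2-SVP in the gas phase. The geometry's own level has its two zeros as well. Counted from the complex of the two partners the barrier in electronic energy at B3LYP-D3(BJ)/def2-SVP in the gas phase is 4.1 kcal/mol higher than counted from the separated molecules. The depth of the complex is no sharp number here: in a double-zeta basis close partners borrow each other's basis functions, and that lowers both the complex and the transition state by a few kcal/mol against the separated molecules.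

Now we keep the geometries and change only the method. Side by side, the barrier in electronic energy above the separated molecules in the gas phase, always with the saddle point and the minima on both sides as optimised at B3LYP-D3(BJ)/def2-SVP, comes to 22.0 kcal/mol at B3LYP-D3(BJ)/def2-SVP, 24.7 kcal/mol at M06-2X/6-31G(d), 30.3 kcal/mol at M06-2X/def2-TZVP, 25.4 kcal/mol at PBE0-D3(BJ)/def2-TZVP and 27.6 kcal/mol at ωB97M-V/def2-TZVP. Let us take the shifts one at a time. First, in electronic energy in the gas phase, the change from B3LYP-D3(BJ)/def2-SVP to M06-2X/6-31G(d)//B3LYP-D3(BJ)/def2-SVP raises the barrier, counted from the separated molecules, by 2.7 kcal/mol. Next, in electronic energy in the gas phase, the change from B3LYP-D3(BJ)/def2-SVP to M06-2X/def2-TZVP//B3LYP-D3(BJ)/def2-SVP raises the barrier, counted from the separated molecules, by 8.3 kcal/mol. Finally, in electronic energy in the gas phase, the change from B3LYP-D3(BJ)/def2-SVP to PBE0-D3(BJ)/def2-TZVP//B3LYP-D3(BJ)/def2-SVP raises the barrier, counted from the separated molecules, by 3.4 kcal/mol.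

That leaves the far side of the saddle point, where the ring stands closed. The step shows a reaction energy that comes to -14.7 kcal/mol between the separate, relaxed molecules of the two sides, in electronic energy at ωB97M-V/def2-TZVP//B3LYP-D3(BJ)/def2-SVP in the gas phase. The blind forecast of -15.0 kcal/mol for the reaction energy in electronic energy between the separate, relaxed molecules of the two sides at ωB97M-V/def2-TZVP//B3LYP-D3(BJ)/def2-SVP in the gas phase turned out 0.3 kcal/mol too low, which counts as a hit. The path has a reaction energy that comes to -11.4 kcal/mol between the minima at the two ends of the path, in electronic energy at ωB97M-V/def2-TZVP//B3LYP-D3(BJ)/def2-SVP in the gas phase. We also read a reaction energy that comes to -5.0 kcal/mol between the minima at the two ends of the path, in electronic energy at B3LYP-D3(BJ)/def2-SVP in the gas phase.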